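`CC[C:9]1=[CH:6][CH:3]=[CH:1]C1.O=C/[CH:7]=[CH:2]/Cl`

Both reactions share one aldehyde, `O=C/[CH:7]=[CH:2]/Cl`, with the aldehyde group on C7 and a chlorine on C2. Both also share the frame of a five-membered ring: C9 is doubly bonded to C6, C3 is doubly bonded to C1, and a methylene carbon closes the ring between C1 and C9. Two bonds form, C9-C2 and C1-C7. C2-C7 drops to a single bond, as do C9-C6 and C3-C1, and C6-C3 rises to a double bond. In both reactions the reacting atoms form a ring of six atoms, and the transition state is exo, with the aldehyde's carbonyl group s-cis to the reacting C2-C7 double bond.

One thing differs: the group on C9. In `CC[C:9]1=[CH:6][CH:3]=[CH:1]C1` it is ethyl, and in `Cl[C:9]1=[CH:6][CH:3]=[CH:1]C1` it is chloro. C9 gains a bond in the step: the change sits directly on a reacting atom. What does it do to the barrier? Does the new bond at C9 answer to the group? Does C1-C7, at the other end of the ring, answer too? What charge does C9 carry?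

How high is the barrier in each member? Here energies are given in electronic energy at ωB97M-V/def2-TZVP//B3LYP-D3(BJ)/def2-SVP in the gas phase, unless something else is named, and a barrier is counted from the separated molecules. In the computed energies, going from the chloro member to the ethyl member lowers the barrier in electronic energy above the separated molecules at ωB97M-V/def2-TZVP//B3LYP-D3(BJ)/def2-SVP in the gas phase by 1.7 kcal/mol, from 14.9 kcal/mol to 13.2 kcal/mol.

The transition states come next. Charges are IAO charges and bond orders are Wiberg bond orders in the IAO basis, at B3LYP-D3(BJ)/def2-SVP. Where on the path do they stand? In the calculation, the transition state is early in both members.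

The group stands on C9. The next bond to ask about is C9-C2, and then C1-C7 at the other end of the ring. How do the two compare within one transition state? In the optimised structures, C9-C2 at the transition state of the ethyl member, 2.11 Å, is shorter than C1-C7, 2.39 Å. Beside it stands the other member: C9-C2 at the transition state of the chloro member, 2.12 Å, is shorter than C1-C7, 2.36 Å.

And from one member to the other? Does C9-C2 shift with the group, and do the charges on C1, C2 and C7? The two members are about the same in the C9-C2 distance, the charge on C1, the charge on C2 and the charge on C7, all at the transition state.

C9 itself, the carrier of the group, is the atom to ask about next. What charge does it hold in each member? The charge on C9 at the transition state of the chloro member, 0.01 e, is more negative than that at the transition state of the ethyl member, 0.05 e.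

Where does the step end? The products are `CC[C@:9]12[CH:6]=[CH:3][C@H:1](C1)[C@H:7](C=O)[C@H:2]2Cl` and `O=C[C@H:7]1[C@@H:1]2[CH:3]=[CH:6][C@@:9](Cl)(C2)[C@@H:2]1Cl`, each with a new six-membered ring of C9, C6, C3, C1, C7 and C2, and with the methylene carbon bridging C1 and C9. The double bond now lies between C6 and C3, and the group stays on C9, now bonded to C2. As computed, the reaction energy in electronic energy between the separate, relaxed molecules of the two sides at ωB97M-V/def2-TZVP//B3LYP-D3(BJ)/def2-SVP in the gas phase for the chloro member, -30.8 kcal/mol, and that for the ethyl member, -31.1 kcal/mol, are about the same.

How do the two barriers stand with the method that produced the geometries? The optimised structures carry their own energies, and the barrier in electronic energy above the separated molecules at B3LYP-D3(BJ)/def2-SVP in the gas phase for the chloro member, 8.4 kcal/mol, is higher than that for the ethyl member, 6.5 kcal/mol.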